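As drawn, `FC(F)(F)c1cccc([N:4]=[N+:6]=[N-:1])c1.O=C1OC(=O)[CH:3]=[CH:2]1>>O=C1OC(=O)[C@@H:3]2[N:1]=[N:6][N:4](c3cccc(C(F)(F)F)c3)[C@H:2]12` brings an azide onto the double bond of a cyclic anhydride. C2 and C3, the two carbons of that double bond, each sit next to a carbonyl group of the anhydride ring. On the azide, N4 carries the aryl ring, while N1 stands at the far end of the chain and bears no group. N4-C2 and N1-C3 form in the step, so a new ring of five atoms closes onto the anhydride. The other azide, `[N-:1]=[N+:6]=[N:4]c1ccc(F)cc1`, differs in one group, the aryl ring on N4: 3-(trifluoromethyl)phenyl in one member, 4-fluorophenyl in the other. That ring is attached to N4, an atom that forms a new bond, and the two substituents sit further off, on the ring.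

The forecaster reasoned that the occupied orbital of the azide would donate into the empty orbital of the anhydride double bond. It reasoned that a pull of electrons out of the azide unit would weaken that interaction and raise the barrier. The trifluoromethyl group at the meta position should simply drain the ring and N4. The fluorine at the para position should pull as well, but its lone pairs should hand much of that density back toward the carbon bearing N4. The forecaster concluded that the 4-fluorophenyl azide would be the better donor and would have the lower barrier. The forecaster also guessed the size of the gap between the two barriers.

Unless the sentence names something else, read every energy as electronic energy at ωB97M-V/def2-TZVP on geometries from B3LYP-D3(BJ)/def2-SVP in the gas phase and every barrier as measured from the separated molecules. The blind forecast that the 4-fluorophenyl member would have the lower barrier holds: the barrier in electronic energy above the separated molecules at ωB97M-V/def2-TZVP//B3LYP-D3(BJ)/def2-SVP in the gas phase for the 4-fluorophenyl member, 15.8 kcal/mol, is lower than that for the 3-(trifluoromethyl)phenyl member, 16.9 kcal/mol. On the size of the gap, the blind forecast of 1.2 kcal/mol for the gap by which the 4-fluorophenyl member would lie below the other, both barriers taken in electronic energy above the separated molecules at ωB97M-V/def2-TZVP//B3LYP-D3(BJ)/def2-SVP in the gas phase, came out 0.1 kcal/mol too large, which counts as a hit. Between the two members, the barrier in electronic energy above the separated molecules at ωB97M-V/def2-TZVP//B3LYP-D3(BJ)/def2-SVP in the gas phase of the 3-(trifluoromethyl)phenyl member lies 1.1 kcal/mol above that of the 4-fluorophenyl member.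

The transition states come next. The bond orders are of Wiberg's kind, in the IAO basis, at B3LYP-D3(BJ)/def2-SVP. The new bond at the varied position is N4-C2, and the other new bond is N1-C3. N4-C2 at the transition state of the 4-fluorophenyl member, 2.06 Å, and N1-C3, 2.06 Å, are about the same, and N4-C2 at the transition state of the 3-(trifluoromethyl)phenyl member, 2.05 Å, and N1-C3, 2.07 Å, are about the same. Across the pair, the two members are about the same in the N4-C2 distance, the N1-C3 distance, the share of its change in bond order that N4-C2 has made and the share of its change in bond order that N1-C3 has made, all at the transition state. At the transition state of the 3-(trifluoromethyl)phenyl member, N1-C3 and N4-C2 are about equally far along. Along the path, the transition state is central in both members.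

At the end of the step stands `O=C1OC(=O)[C@@H]2N=NN(c3cccc(C(F)(F)F)c3)[C@H]12`, with its counterpart `O=C1OC(=O)[C@H]2[C@@H]1N=NN2c1ccc(F)cc1`. The reaction energy in electronic energy between the separate, relaxed molecules of the two sides at ωB97M-V/def2-TZVP//B3LYP-D3(BJ)/def2-SVP in the gas phase for the 4-fluorophenyl member, -24.2 kcal/mol, and that for the 3-(trifluoromethyl)phenyl member, -24.1 kcal/mol, are about the same. One more comparison concerns the barriers. The barrier in electronic energy above the separated molecules at B3LYP-D3(BJ)/def2-SVP in the gas phase for the 4-fluorophenyl member, 10.1 kcal/mol, and that for the 3-(trifluoromethyl)phenyl member, 10.9 kcal/mol, are about the same.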